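`Clc1ccc([N:1]=[N+:8]=[N-:4])cc1.O=C[CH:5]=[CH2:3]>>O=C[C@@H:5]1[N:1](c2ccc(Cl)cc2)[N:8]=[N:4][CH2:3]1`

`Clc1ccc([N:1]=[N+:8]=[N-:4])cc1.CO[CH:5]=[CH2:3]>>CO[C@H:5]1[N:1](c2ccc(Cl)cc2)[N:8]=[N:4][CH2:3]1`

Read from left to right, both reactions drawn here are of one class: each is a 1,3-dipolar cycloaddition of an azide to an alkene.

The formyl member and the methoxy member differ in one group: the substituent on C5 of the alkene, formyl in the one, methoxy in the other. Everything else is shared. The azide partner is the same molecule in both, para-chlorophenyl azide: a benzene ring with chlorine on one carbon and, opposite it, the chain N1, N8, N4. N1 is attached to the ring, N8 is the central atom with the formal plus charge, and N4 is the terminal atom with the formal minus charge. The alkene partner is acrolein in the formyl member and methyl vinyl ether in the methoxy member. Each has a terminal methylene carbon, C3, double-bonded to C5. Note for later: the changed group sits directly on C5, an atom that takes on a new bond. It is attached through its carbonyl carbon in the formyl member and through its oxygen in the methoxy member. Two bonds form, N1-C5 and N4-C3. None is drawn as breaking. C5-C3 drops to a single bond, and so does N1-N8. The products are triazolines: a ring of five atoms, N1, N8, N4, C3 and C5, with a double bond between N8 and N4, the aryl group on N1, and the formyl or methoxy group on the stereocentre C5.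

A gap is called only where it is larger than 1.0 kcal/mol; the barriers are told in electronic energy, in the gas phase; both members' barriers are counted from the separated molecules; the geometries come from B3LYP-D3(BJ)/def2-SVP for both levels.

At B3LYP-D3(BJ)/def2-SVP one finds a barrier of 11.4 kcal/mol for the formyl member and of 12.5 kcal/mol for the methoxy member; the formyl member's is the lower by 1.1 kcal/mol.

At ωB97M-V/def2-TZVP the calculation gives 18.2 kcal/mol for the formyl member and 19.5 kcal/mol for the methoxy member; the formyl member's is the lower by 1.3 kcal/mol.

The barriers move by +6.8 kcal/mol for the formyl member and by +7.0 kcal/mol for the methoxy member between B3LYP-D3(BJ)/def2-SVP and ωB97M-V/def2-TZVP: the gap (the methoxy member's barrier less the formyl member's) goes from +1.1 kcal/mol to +1.3 kcal/mol and so moves by 0.2 kcal/mol.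

Over 490 counted pairs, made of 505 reactions of this class, a barrier's move has a median size of 6.2 kcal/mol, a gap's move one of 0.4 kcal/mol, and eight of ten gaps move by no more than 0.8 kcal/mol; counted over the 278 pairs whose gap is called at B3LYP-D3(BJ)/def2-SVP: the same order at ωB97M-V/def2-TZVP in 240, the other order in none, too close to call in 38; this pair is among those counted.

When a further pair of the class is taken up, the gap at B3LYP-D3(BJ)/def2-SVP stands for the gap at ωB97M-V/def2-TZVP, give or take 0.8 kcal/mol in eight cases of ten; a single barrier is another matter: its median move, 6.2 kcal/mol, is at least twice the gap's, 0.4 kcal/mol; how true either level is lies outside these numbers.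

With 0.2 kcal/mol, the move of this pair's gap lies within the 0.8 kcal/mol that eight of ten keep; the formyl member has the lower barrier at B3LYP-D3(BJ)/def2-SVP and at ωB97M-V/def2-TZVP alike: the order holds.

How often such an estimate holds was counted on some computed cases of the class; for further cases it may hold less often.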